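At the reactant end of the path stand two molecules, and the step is drawn as `COC(=O)[C:4]#[N+:5][S-:3].O=C(C1CC1)[CH:9]=[CH2:8]>>COC(=O)[C:4]1=[N:5][S:3][CH2:8][C@@H:9]1C(=O)C1CC1`. In the left-hand molecule a chain of three atoms carries the formal charges: C4 is triply bonded to N5, N5 bears a positive charge, and S3, bonded to N5, bears a negative charge. C4 also holds a methyl ester group. In the right-hand molecule C9 and C8 are the two carbons of the alkene. C8 is a methylene end, and C9 holds one hydrogen and a carbonyl group that carries a cyclopropyl group.

In the drawn product C4 is joined to C9 and S3 to C8, so two bonds form and a ring closes through C4, N5, S3, C8 and C9. C9-C8 drops to a single bond. C4-N5 is drawn triple on the left and double on the right. N5 and S3 stay bonded to each other, and the formal charges are gone. The drawn product holds a five-membered ring.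

The step drawn here, read from left to right, is a 1,3-dipolar cycloaddition of a nitrile sulfide to an alkene.

Which distances separate the atoms that are to join? The pairs to watch are C4 with C9 and S3 with C8. Each pair joins an end of the three-atom chain to a carbon of the alkene. Energies are given in electronic energy at B3LYP-D3(BJ)/def2-SVP in the gas phase, unless something else is named, and a barrier is counted from the complex of the two partners. By bond order is meant the Wiberg bond order in the IAO basis, by charge the IAO charge. 1% into the stretch of the path in which the bonds change, the electronic energy at B3LYP-D3(BJ)/def2-SVP in the gas phase stands at 2.3 kcal/mol above the complex of the two partners; C4-C9 is 2.73 Å long (bond order 0.04), S3-C8 is 2.96 Å long (0.09).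

Where on the path does the transition state lie? The transition state lies at 37% of the stretch of the path in which the bonds change. Judged by how far the bond changes have come, the transition state is early.

How high is that saddle point? In the calculation, reaching it takes a barrier in electronic energy above the complex of the two partners at B3LYP-D3(BJ)/def2-SVP in the gas phase that comes to 6.4 kcal/mol. Beside that stands a barrier in electronic energy above the complex of the two partners at ωB97M-V/def2-TZVP//B3LYP-D3(BJ)/def2-SVP in the gas phase that comes to 7.6 kcal/mol.

How many stages does the path have? The path runs in one stage.

Do the two new bonds change together or one after the other? The place to look is the midpoint of each bond's own change, one bond at a time. C4-C9 is half changed at 55% of the stretch of the path in which the bonds change, and S3-C8 is half changed at 52% of that stretch.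

Where do the same four atoms stand past the saddle point, in the closing part of the stretch? The two pairs of atoms are again the thing to look at, with their lengths and bond orders. 97% into the stretch of the path in which the bonds change, the electronic energy at B3LYP-D3(BJ)/def2-SVP in the gas phase stands at 29.8 kcal/mol below the complex of the two partners; C4-C9 is 1.60 Å long (bond order 0.91), S3-C8 is 2.07 Å long (0.89). At 97% of that stretch the path is not yet at its end: the energy there lies 8.9 kcal/mol above the minimum at the product end of the path. The step carries a -38.7 kcal/mol reaction energy in electronic energy between the minima at the two ends of the path at B3LYP-D3(BJ)/def2-SVP in the gas phase. On the same geometries the more reliable ωB97M-V/def2-TZVP gives this step a reaction energy of -50.2 kcal/mol.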